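Let us put the step on the board and read it slowly: `C[C:9]#[N+:3][CH2-:8].C/[CH:4]=[CH:2]/C1CCC1>>C[C:9]1=[N:3][CH2:8][C@@H:2](C2CCC2)[C@@H:4]1C`. The forecaster reasoned at first sight that the molecule on the left should be a strongly nucleophilic dipole, with carbene-like character concentrated at the nitrile carbon C9.

As drawn, from left to right, this step is a 1,3-dipolar cycloaddition of a nitrile ylide to an alkene. Partner A is `[CH2-:8][N+:3]#[C:9]C`, which bears N3, C8 and C9, and partner B is `C/[CH:4]=[CH:2]/C1CCC1`, which bears C2 and C4.

We read the labels before anything else. In partner A, N3 stands between C8 and C9, with a formal positive charge on N3 and a formal negative charge on C8, and C9 carries a methyl group. In partner B, C2 and C4 are joined by the double bond; C2 carries the cyclobutyl ring and C4 carries a methyl group. Two bonds must form, C9-C4 and C8-C2, and that closes a five-membered ring of C9, N3, C8, C2 and C4. On the product side C4-C2 drops to a single bond, and N3 is drawn doubly bonded to C9.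

The forecaster reasoned that partner B would offer only moderate orbital matching, having no electron-withdrawing group. It expected the high-lying filled orbital of partner A to offset that in part. From that balance it inferred a figure for the barrier. The forecaster reasoned that the more reactive end C9 should attach readily to C4, which would offer only its methyl group in the way. It expected C8-C2 to trail, since C8 would have to reach the carbon bearing the cyclobutyl ring. It expected C9-C4 to be the more advanced bond and the shorter one. The forecaster concluded that a step this exothermic should have an early transition state. It expected both forming bonds to be still long at that point.

Now we turn to the calculation. Before we write any energy on the board we fix the convention. Energies are given in electronic energy at PBE0-D3(BJ)/def2-TZVP//B3LYP-D3(BJ)/def2-SVP in the gas phase and a barrier is counted from the separated molecules, unless something else is named.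

We begin with the frontier orbitals of the two molecules. Partner A brings the HOMO of partner A at -5.3 eV at B3LYP-D3(BJ)/def2-SVP and the LUMO of partner A at -0.1 eV at B3LYP-D3(BJ)/def2-SVP. Partner B brings the HOMO of partner B at -6.5 eV at B3LYP-D3(BJ)/def2-SVP and the LUMO of partner B at 0.5 eV at B3LYP-D3(BJ)/def2-SVP. Pairing them both ways, the gap from the HOMO of partner A to the LUMO of partner B at B3LYP-D3(BJ)/def2-SVP, 5.8 eV, is smaller than the gap from the HOMO of partner B to the LUMO of partner A at B3LYP-D3(BJ)/def2-SVP, 6.4 eV.

Next we ask how much energy separates the two sides of the arrow. The calculation places a reaction energy of -77.0 kcal/mol at PBE0-D3(BJ)/def2-TZVP//B3LYP-D3(BJ)/def2-SVP in the gas phase, in electronic energy, between the separate, relaxed molecules of the two sides. And how high is the pass on the way there? The climb comes out as a barrier of 5.9 kcal/mol at PBE0-D3(BJ)/def2-TZVP//B3LYP-D3(BJ)/def2-SVP in the gas phase, in electronic energy, above the separated molecules. The blind forecast of 11.0 kcal/mol for the barrier in electronic energy above the separated molecules at PBE0-D3(BJ)/def2-TZVP//B3LYP-D3(BJ)/def2-SVP in the gas phase turned out 5.1 kcal/mol too high.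

Now we draw the saddle point itself, beginning with the bond from the nitrile carbon. The optimised structure has C9-C4 at 2.40 Å at the transition state. The forecast of 2.22 Å for C9-C4 turned out 0.18 Å too short. The other new bond stands at C8-C2 at 2.53 Å. For this distance, the forecast of 2.48 Å for C8-C2 turned out 0.05 Å too short, which counts as a hit. For scale, we write beside them C9-C4 at 1.53 Å at the product end of the path and C8-C2 at 1.55 Å.

We want more than distances on the board now, so we add bonding and charge. Charges are IAO charges and bond orders are Wiberg bond orders in the IAO basis, at B3LYP-D3(BJ)/def2-SVP. The two new bonds show a bond order of 0.23 for C9-C4 at the transition state and a bond order of 0.23 for C8-C2. The bonds of the old framework stand at a bond order of 1.65 for C4-C2 and a bond order of 1.43 for C8-N3.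

What about charge passing between the molecules? Partner A has given up 0.10 e of charge at the transition state, and partner B has taken up 0.10 e of charge at the transition state. Atom by atom, we find -0.06 e on C9 at the reactant end of the path and then 0.05 e on C9 at the transition state. At the methylene end we find -0.29 e on C8 at the reactant end of the path and then -0.26 e on C8 at the transition state.

How do the two new bonds move along the path? The path has a single stage, and along the path C8-C2 and C9-C4 change together. At the transition state, C9-C4 and C8-C2 are about equally far along, with a synchronicity of 0.98 at the transition state.

Finally we step back and look at the transition state as a whole. C9-C4 has covered 24% of the way to its product bond order at the transition state, and C8-C2 has covered 23% of the way to its product bond order. On average the two forming bonds stand at 24% of their change in bond order. The blind forecast that the transition state would be early holds: the transition state is early.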